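`Fc1ccc([C@H:7]2[CH:5]=[CH:3][S:8]2)cc1>>Fc1ccc(/[CH:7]=[CH:5]/[CH:3]=[S:8])cc1`

`Fc1cccc([C@@H:7]2[CH:5]=[CH:3][S:8]2)c1>>Fc1cccc(/[CH:7]=[CH:5]/[CH:3]=[S:8])c1`

The two reactions drawn here belong to one class: read from left to right, each is a four-electron ring opening of a 2H-thiete.

Same in both: the reacting core. Each reactant is a four-membered ring of three carbons and one sulfur, with one carbon-carbon double bond inside it and a fluorophenyl ring on the saturated ring carbon. Going round the ring: S8 is bonded to C3, C3 is double-bonded to C5, C5 is bonded to C7, and C7 is bonded to S8. C7 also carries one hydrogen. In both reactions the bond that breaks is S8-C7, which opens the ring; no new bond forms between atoms that were apart. The rest is a shift of bond orders in the drawing: S8-C3 rises to a double bond, C5-C7 rises to a double bond, and C3-C5 drops to a single bond. The one thing changed is where the fluorine stands on the phenyl ring. In the 4-fluorophenyl member it is para to the ring carbon attached to C7; in the 3-fluorophenyl member it is meta to that carbon. The phenyl ring sits directly on C7, an atom that loses a bond. The fluorine itself is further off, on no reacting atom. Each product is an open-chain thioaldehyde with S8 at the thiocarbonyl end and the fluorophenyl ring on C7 at the other end, drawn trans across C5-C7.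

The numbers compared are electronic energies at B3LYP-D3(BJ)/def2-SVP; two barriers that lie 1.0 kcal/mol or less apart count as too close to call; no structure is optimised anew in the solvent model: the geometries are the gas-phase ones; a barrier means, for both members, the height above the reactant at its lowest located minimum.

The barriers in the gas phase are 14.0 kcal/mol for the 4-fluorophenyl member and 15.1 kcal/mol for the 3-fluorophenyl member; between the two lies a gap of 1.1 kcal/mol, the 4-fluorophenyl member being the lower.

The 4-fluorophenyl member's barrier stands at 13.1 kcal/mol and the 3-fluorophenyl member's at 14.3 kcal/mol in a conductor-like polarizable continuum model of toluene: the 4-fluorophenyl member has the lower barrier, by 1.2 kcal/mol.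

From the gas phase to the conductor-like model of toluene the 4-fluorophenyl member's barrier moves by -0.9 kcal/mol and the 3-fluorophenyl member's by -0.8 kcal/mol; the 3-fluorophenyl member's barrier less the 4-fluorophenyl member's makes a gap of +1.1 kcal/mol before the change and of +1.2 kcal/mol after, a move of 0.1 kcal/mol.

Taking the counted pairs of the class together, 114 pairs of 91 reactions, by size, the median move is 0.6 kcal/mol for a barrier and 0.2 kcal/mol for a gap, and eight gaps of ten move by 0.5 kcal/mol or less; counted over the 72 pairs whose gap is called in the gas phase: the same order in the conductor-like model of toluene in 69, the other order in none, too close to call in 3; this pair is among those counted.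

With a further pair of the class in view, take the gap in the gas phase as the estimate of the gap in the conductor-like model of toluene, usually to within 0.5 kcal/mol; a barrier by itself moves by 0.6 kcal/mol in the median, at least twice as far as a gap (0.2 kcal/mol); these numbers are on the change of medium alone, not on how true the continuum model is.

This pair's own move of the gap, 0.1 kcal/mol, lies within the 0.5 kcal/mol that covers eight cases of ten; the order of the two holds, with the 4-fluorophenyl member the lower in the gas phase as in the conductor-like model of toluene.

How often such an estimate holds was counted on some computed cases of the class; for further cases it may hold less often.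

With the geometries unchanged, a better level, ωB97M-V/def2-TZVP, gives gas-phase barriers of 21.6 kcal/mol for the 4-fluorophenyl member and 22.8 kcal/mol for the 3-fluorophenyl member.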